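Let us start at the reactant end of the path, with the molecule exactly as drawn on the board, and take our time over it. The whole step is `O=[C:7]1[CH:8]=[C:4](Cl)[C@H:6]1Cl>>O=[C:7]=[CH:8]/[C:4](Cl)=[CH:6]/Cl`. As drawn, from left to right, this step is an electrocyclic ring opening of a cyclobutenone to a vinylketene.

On the left we have a ring of four carbons, and it carries a carbonyl oxygen, a ring double bond and two chlorines. Let us walk round it with the labels. C7 carries the oxygen and is bonded to C8 and to C6. C8 carries a hydrogen and is double-bonded to C4. C4 carries one chlorine. C6 stands between C4 and C7, carries the other chlorine and a hydrogen, and is the one stereocentre in the drawing.

The right-hand side is an open chain: oxygen, C7, C8, C4, C6, with a chlorine on C4 and a chlorine on C6. Each chlorine stays on its carbon, each hydrogen stays on its carbon, and the carbon-oxygen double bond stands on both sides of the arrow. Reading across, C7-C6 breaks. C7-C8 rises to a double bond, C4-C6 rises to a double bond, and C8-C4 drops to a single bond. As drawn, one bond breaks, nothing new forms, and three bonds change their order.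

That leaves us some open questions for the board. How far has C7-C6 stretched by the middle of the stretch of the path in which the bonds change? Where along that stretch does the transition state lie, and how high is it? How many stages do the bonds take? And where does the open chain stand in energy against the ring?

For the numbers we now need, unless something else is named, an energy here is an electronic energy at B3LYP-D3(BJ)/def2-SVP in the gas phase, and a barrier is counted from the minimum at the reactant end of the path. Likewise, bond orders are Wiberg bond orders in the IAO basis.

Let us put a finger on C7-C6, the one bond that breaks, and look at the middle of the stretch. 50% into the stretch of the path in which the bonds change, the electronic energy at B3LYP-D3(BJ)/def2-SVP in the gas phase stands at 19.3 kcal/mol above the minimum at the reactant end of the path; C7-C6 is 1.99 Å long (bond order 0.55).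

We keep watching that same bond and ask where its change reaches the midpoint. C7-C6 is half changed at 56% of the stretch of the path in which the bonds change.

Next is the saddle point itself, the top of the path between the ring and the chain. The transition state comes at 61% of that stretch, and judged by how far the bond changes have come, the transition state is central.

How high is that top? The calculation gives a 20.9 kcal/mol barrier in electronic energy above the minimum at the reactant end of the path at B3LYP-D3(BJ)/def2-SVP in the gas phase. Right beside it stands a 24.5 kcal/mol barrier in electronic energy above the minimum at the reactant end of the path at ωB97M-V/def2-TZVP//B3LYP-D3(BJ)/def2-SVP in the gas phase.

How many stages does the change take? Along the path the bonds change in one stage.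

Our next place to look is the far side of the saddle point, with the same pair of atoms, C7 and C6, in view. 98% into the stretch of the path in which the bonds change, the electronic energy at B3LYP-D3(BJ)/def2-SVP in the gas phase stands at 10.8 kcal/mol above the minimum at the reactant end of the path; C7-C6 is 2.51 Å long (bond order 0.09). At 98% of that stretch the path is not yet at its end: the energy there lies 12.5 kcal/mol above the minimum at the product end of the path. The step has a reaction energy of -1.7 kcal/mol in electronic energy between the minima at the two ends of the path at B3LYP-D3(BJ)/def2-SVP in the gas phase.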